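`CC(=O)N(C)c1cc[c:1]([N:8]=[N+:2]=[N-:6])[n:4]c1`

A: On this pyridine ring, C1 carries the azide group, and the ring nitrogen N4 is bonded directly to C1. The azide chain runs N8, N2, N6, with N8 on C1 and N6 as the free end.

B: And the other substituent?

A: It is an amide group whose nitrogen bears a methyl group and an acetyl group. That nitrogen stands on the ring carbon para to C1, with one ring carbon between that position and N4. None of the reacting atoms belongs to this group.

B: Then put the step in front of us.

A: As drawn, the step is `CC(=O)N(C)c1cc[c:1]([N:8]=[N+:2]=[N-:6])[n:4]c1>>CC(=O)N(C)c1cc[c:1]2[n:8][n:2][n:6][n:4]2c1`.

B: So what must form?

A: The free end of the azide bonds to the ring nitrogen: N4-N6 forms. That is the only bond drawn as new. In the product, C1, N8, N2, N6 and N4 make a five-membered ring, which shares C1 and N4 with the six-membered ring.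

B: Does anything leave?

A: Nothing does. Reactant and product are isomers, and every hydrogen stays on its carbon. The amide group keeps its bonds as drawn.

B: What about the formal charges?

A: The reactant is drawn with a formal plus on N2 and a formal minus on N6. The product is drawn with no formal charges at all.

B: And N8?

A: N8 stays on C1 and on N2 in both drawings. It ends up as a ring atom of the new five-membered ring, with C1 on one side and N2 on the other.

B: How high is the barrier to this closure?

A: No structure was relaxed in a solvent: each number there rests on single points at the gas-phase geometries and is set against the gas phase; energies are electronic, at B3LYP-D3(BJ)/def2-SVP, the barrier counted from the minimum at the reactant end of the path; 0.5 kcal/mol or less counts as about the same. The calculation gives the closure a barrier of 21.0 kcal/mol in the gas phase.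

B: With the conductor-like model, acetonitrile lowers the barrier by 1.8 kcal/mol; toluene lowers it by 0.9 kcal/mol.

A: With SMD, acetonitrile lowers the barrier by 2.6 kcal/mol; toluene lowers it by 1.6 kcal/mol.

B: The two continuum models part most for acetonitrile: SMD gives a barrier 0.8 kcal/mol lower than the conductor-like model.

A: The charges are IAO charges.

B: The labelled atoms are C1, the ring carbon bearing the azide, N4, the ring nitrogen beside it, and N8, N2 and N6, the azide chain counted outward from C1; at these atoms N4-N6 forms and C1-N8 gains double-bond character.

A: At the transition state the labelled atoms bear 0.37 e less charge, signs aside, than at the reactant end of the path. In every 100 steps computed alike whose labelled atoms bear over 0.10 e less charge, signs aside, at the transition state, acetonitrile in the conductor-like model lowers the barrier in 31, raises it in 31 and leaves it about the same in 38: this step belongs to the 31 with the lower barrier; in SMD acetonitrile lowers this step's barrier.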